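`O=[C:2]=[CH:6]Br.CCC[CH:4]=[O:9]>>CCC[C@@H:4]1[C@@H:6](Br)[C:2](=O)[O:9]1`

`O=[C:2]=[CH:6]Br.FC(F)(F)c1cccc([CH:4]=[O:9])c1>>O=[C:2]1[C@H:6](Br)[C@@H:4](c2cccc(C(F)(F)F)c2)[O:9]1`

Read from left to right, both reactions drawn here are of one class: each is a [2+2] cycloaddition of a ketene with a carbonyl compound to a beta-lactone.

The single change between the two structures lies on the aldehyde: the propyl member carries a propyl group on C4, and the 3-(trifluoromethyl)phenyl member carries a 3-(trifluoromethyl)phenyl group there. The ketene is the same in both, bromoketene, in which C2 bears the ketene oxygen and is doubly bonded to C6, while C6 bears the bromine and one hydrogen. The other reactant is an aldehyde in both members; in each, C4 is the carbonyl carbon, doubly bonded to O9 and bearing one hydrogen. In both reactions two new bonds form: C6-C4 joins the bromine-bearing carbon of the ketene to the aldehyde carbon, and C2-O9 joins the central ketene carbon to the aldehyde oxygen. No bond is drawn as breaking; C6-C2 drops to a single bond, and C4-O9 drops to a single bond. The varied group stands directly on C4, an atom that gains a bond. In the aryl group, the trifluoromethyl substituent sits on the ring, meta to the carbon bonded to C4. Each product is a beta-lactone, a four-membered ring of three carbons and one oxygen. In it, C2 is the carbonyl carbon, C6 bears the bromine and one hydrogen, and C4 bears one hydrogen and the varied group.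

Both members' barriers are counted from the separated molecules; a gap is called only where it is larger than 1.0 kcal/mol; every barrier below is an electronic energy in the gas phase; the geometries come from B3LYP-D3(BJ)/def2-SVP for both levels. At B3LYP/def2-SVP one finds a barrier of 19.2 kcal/mol for the propyl member and of 16.1 kcal/mol for the 3-(trifluoromethyl)phenyl member; the gap is 3.1 kcal/mol, and the lower barrier is the 3-(trifluoromethyl)phenyl member's. For the propyl member the barrier at B3LYP-D3(BJ)/def2-SVP is 14.5 kcal/mol, for the 3-(trifluoromethyl)phenyl member it is 11.5 kcal/mol: the 3-(trifluoromethyl)phenyl member has the lower barrier, by 3.0 kcal/mol. From B3LYP/def2-SVP to B3LYP-D3(BJ)/def2-SVP the propyl member's barrier moves by -4.7 kcal/mol and the 3-(trifluoromethyl)phenyl member's by -4.6 kcal/mol; with its sign, as the 3-(trifluoromethyl)phenyl member's barrier less the propyl member's, the gap reads -3.1 kcal/mol and then -3.0 kcal/mol: a move of 0.1 kcal/mol. With 461 pairs of 357 reactions of this class counted, barriers move by 5.6 kcal/mol in the median, gaps by 0.7 kcal/mol, each taken without its sign; in eight of ten pairs the gap moves by 1.4 kcal/mol at most; counted over the 356 pairs whose gap is called at B3LYP/def2-SVP: the same order at B3LYP-D3(BJ)/def2-SVP in 318, the other order in 1, too close to call in 37; the count takes in this pair too. With a further pair of the class in view, the gap at B3LYP-D3(BJ)/def2-SVP is usually found within 1.4 kcal/mol of the gap at B3LYP/def2-SVP; a barrier by itself moves by 5.6 kcal/mol in the median, at least twice as far as a gap (0.7 kcal/mol); these numbers are on the change of level alone, not on how true either level is. With 0.1 kcal/mol, the move of this pair's gap lies within the allowance of 1.4 kcal/mol; the order of the two holds, with the 3-(trifluoromethyl)phenyl member the lower at B3LYP/def2-SVP as at B3LYP-D3(BJ)/def2-SVP.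

How often such an estimate holds was counted on some computed cases of the class; for further cases it may hold less often.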